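What do the two molecules of this step become, and which atoms end up bonded to which?

Begin with the groups on the reacting atoms, as the drawing has them: `c1ccc(O[C:1]([CH:8]=[C:6]=[O:5])=[O:10])cc1.CO[C:2]#[CH:7]>>CO[c:2]1[o:10][c:1](Oc2ccccc2)[cH:8][c:6](=[O:5])[cH:7]1`.

As drawn, from left to right, this step is a [4+2] cycloaddition of an alpha-oxoketene with an alkyne to a 4H-pyran-4-one.

The ketene partner on the left is a chain of three carbons. C1 at one end carries the phenoxy group through a single bond and O10 through a double bond. C8 in the middle carries one hydrogen. C6 at the other end is the ketene carbon, double-bonded to C8 and to O5. The second molecule on the left is a terminal alkyne: C2 carries the methoxy group, C7 carries one hydrogen, and a triple bond joins the two carbons.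

The right side holds one molecule, a six-membered ring with one oxygen among its ring atoms. Two bonds are new on the product side: O10-C2 and C6-C7. No connection between atoms is broken. O10-C1 drops to a single bond, and C8-C6 drops to a single bond, while C1-C8 rises to a double bond. The triple bond C2-C7 is a double bond on the product side.

O10 now stands between two carbons that each bear an oxygen group, the methoxy group on C2 and the phenoxy group on C1. C6, with O5 on it, stands between C7 and C8, the two ring carbons that carry hydrogen.

Reaction energies are differences between the separate, relaxed molecules of the two sides; all energies are electronic energies in the gas phase; only the level of the energy changes: the geometries are those of B3LYP-D3(BJ)/def2-SVP.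

This step's reaction energy reads -60.6 kcal/mol at B3LYP-D3(BJ)/def2-SVP and -56.2 kcal/mol at ωB97M-V/def2-TZVP; the shift is +4.4 kcal/mol.

Among the 277 steps counted for this class, shifts run from +4.5 kcal/mol to +7.2 kcal/mol in eight cases of ten, with a median of +6.0 kcal/mol; this step, one of those counted, lies under that span.

Given a further step of the class, its reaction energy at B3LYP-D3(BJ)/def2-SVP plus 6.0 kcal/mol stands for the one at ωB97M-V/def2-TZVP, with a margin of 1.5 kcal/mol, that span's farthest reach from its median; the margin tells how well the one level can stand in for the other in this class, not how accurate either is.

On this step: -60.6 kcal/mol plus 6.0 kcal/mol gives -54.6 kcal/mol; at ωB97M-V/def2-TZVP the calculation gives -56.2 kcal/mol; the difference, 1.6 kcal/mol, is outside the margin.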